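`COC(=O)OC[C:8]#[CH:7].C[S:2][OH:6]`

On the alkyne, C8 carries a methylene group whose oxygen belongs to a methyl carbonate, and C7, the terminal carbon, bears one hydrogen. In the sulfenic acid partner, S2 bears a methyl group and O6, and O6 bears H6. The reaction as drawn is `COC(=O)OC[C:8]#[CH:7].C[S:2][OH:6]>>COC(=O)OC[C:8](=[CH2:7])[S@@:2](C)=[O:6]`. As drawn, from left to right, this step is a syn addition of a sulfenic acid to an alkyne over five centres, giving the vinyl sulfoxide. Two bonds form and one breaks. O6-H6 breaks, and H6 ends up on the terminal carbon in the new bond C7-H6. The new bond C8-S2 joins sulfur to the alkyne carbon that carries the carbonate side chain. C7-C8, drawn triple in the alkyne, is drawn double in the product. New in the product are a terminal methylene at C7, which now bears two hydrogens, and a sulfoxide on C8. S2 now bears the methyl group, C8 and O6, with O6 drawn doubly bonded to it and a defined configuration at sulfur. Gas phase, electronic energies, barriers from the separated molecules; the geometries come from B3LYP-D3(BJ)/def2-SVP. Between B3LYP/def2-SVP and B3LYP-D3(BJ)/def2-SVP this step's barrier moves by -6.9 kcal/mol: from 11.3 kcal/mol to 4.4 kcal/mol. Computed alike, 338 steps of its class show a median move of -6.4 kcal/mol; eight of ten are found in the span from -9.1 kcal/mol to -5.1 kcal/mol: this step lies inside that span. What carries over to a next step computed alike is the barrier at B3LYP/def2-SVP plus the class's median, with an allowance of 2.7 kcal/mol, as an estimate of the barrier at B3LYP-D3(BJ)/def2-SVP: no fewer than eight of ten counted steps lay within the allowance. With no median added, this step's two barriers, 11.3 kcal/mol and 4.4 kcal/mol, are 6.9 kcal/mol apart; after the median is added the sum, 4.9 kcal/mol, stands 0.5 kcal/mol away, within the allowance. This step belongs to the 338 steps counted.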